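`C[C:3]1(C)[O:9][CH:4]=[C:2]1c1ccccn1`

Before trusting any barrier, ask what the drawing itself can settle. C3 bears two methyl groups. C2 bears a pyridine ring, joined through the carbon beside its nitrogen, and C4 bears one hydrogen. O9 links C3 to C4. The reactant holds a four-membered ring, and the step as drawn runs `C[C:3]1(C)[O:9][CH:4]=[C:2]1c1ccccn1>>C[C:3](C)=[C:2](c1ccccn1)[CH:4]=[O:9]`.

As drawn, from left to right, this step is a four-electron ring opening of a 2H-oxete.

The drawing also says what has to change. O9-C3 breaks. O9-C4 rises to a double bond, C2-C3 rises to a double bond, and C4-C2 drops to a single bond. That settles the bookkeeping and leaves the energy open. How high is the saddle point between the two ends? Which kind of energy is being quoted when someone names that height? From which zero is it counted? And where does the step end?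

No height means anything until its terms are fixed. Here the level is ωB97M-V/def2-TZVP//B3LYP-D3(BJ)/def2-SVP in the gas phase, energies are told in electronic energy and a barrier is measured from the reactant at its lowest located minimum, save where something else is named.

The bare figure comes to a barrier of 27.0 kcal/mol in electronic energy above the reactant at its lowest located minimum at ωB97M-V/def2-TZVP//B3LYP-D3(BJ)/def2-SVP in the gas phase. Is that the figure to quote? Take the kinds of energy one at a time, beginning with the vibrational zero point. With that term included, the step carries a barrier of 25.1 kcal/mol in electronic energy with zero-point energy above the reactant at its lowest located minimum at ωB97M-V/def2-TZVP//B3LYP-D3(BJ)/def2-SVP in the gas phase. Put as a shift, going from electronic energy to electronic energy with zero-point energy at B3LYP-D3(BJ)/def2-SVP in the gas phase lowers the barrier, counted from the reactant at its lowest located minimum, by 1.9 kcal/mol.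

What about enthalpy? The step has a barrier of 25.1 kcal/mol in enthalpy above the reactant at its lowest located minimum at ωB97M-V/def2-TZVP//B3LYP-D3(BJ)/def2-SVP in the gas phase. Put as a shift, going from electronic energy to enthalpy at B3LYP-D3(BJ)/def2-SVP in the gas phase lowers the barrier, counted from the reactant at its lowest located minimum, by 1.9 kcal/mol.

Free energy is the next thing a sceptic asks for, and the calculation brings a barrier of 24.9 kcal/mol in free energy (harmonic, 1 atm) above the reactant at its lowest located minimum at ωB97M-V/def2-TZVP//B3LYP-D3(BJ)/def2-SVP in the gas phase. Its shift needs checking too: going from electronic energy to free energy (harmonic, 1 atm) at B3LYP-D3(BJ)/def2-SVP in the gas phase lowers the barrier, counted from the reactant at its lowest located minimum, by 2.1 kcal/mol.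

Does the treatment of the low modes matter? Handled after Grimme, they leave the step with a barrier of 24.9 kcal/mol in free energy (low modes after Grimme, 1 atm) above the reactant at its lowest located minimum at ωB97M-V/def2-TZVP//B3LYP-D3(BJ)/def2-SVP in the gas phase.

One more choice remains inside a free energy. The standard state of a dissolved species is the fixed concentration to which its free energy is referred. Referred that way, the harmonic treatment yields a barrier of 24.9 kcal/mol in free energy (harmonic, 1 M) above the reactant at its lowest located minimum at ωB97M-V/def2-TZVP//B3LYP-D3(BJ)/def2-SVP in the gas phase. The Grimme treatment yields a barrier of 24.9 kcal/mol in free energy (low modes after Grimme, 1 M) above the reactant at its lowest located minimum at ωB97M-V/def2-TZVP//B3LYP-D3(BJ)/def2-SVP in the gas phase.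

Now the zero itself. Every height so far starts from the reactant at its lowest located minimum. The minimum at the reactant end of the path is a starting point of its own, and counting from there gives a barrier of 27.0 kcal/mol in electronic energy above the minimum at the reactant end of the path at ωB97M-V/def2-TZVP//B3LYP-D3(BJ)/def2-SVP in the gas phase.

Where does the step lead? The path ends with a reaction energy of -14.4 kcal/mol in electronic energy between the minima at the two ends of the path at ωB97M-V/def2-TZVP//B3LYP-D3(BJ)/def2-SVP in the gas phase. The geometry's own method has a reaction energy of -16.6 kcal/mol in electronic energy between the minima at the two ends of the path at B3LYP-D3(BJ)/def2-SVP in the gas phase.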